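At the reactant end of the path every bond is still as drawn, so begin with what the drawing can and cannot tell. The step, with its reacting atoms labelled, is `CO[C:1](=O)[CH2:5][CH:3](N)[CH2:7]C>>N[CH:3]=[CH2:5].CO[C:1](=O)[CH2:7]C`. What has to be known about the molecule on the left? C1 is the carbon of the ester group. It carries the carbonyl oxygen and the methoxy oxygen, and it is joined to the methylene carbon C5. C5 is joined to C3, the carbon that bears the amino group. C3 is joined in turn to C7, the methylene carbon of an ethyl group.

On the right stand two molecules. In one, C3 keeps its amino group and is joined to C5 by a double bond. In the other, C7 is bonded to C1, so the ester group now carries the ethyl group. The drawing therefore demands this much: C7-C1 forms, C3-C7 breaks, C5-C1 breaks, and C3-C5 rises to a double bond. One bond forms and two break. The reacting atoms C1, C5, C3 and C7 form a ring of four atoms at the transition state.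

That is all the structures can give. They do not say what the change costs, so the open questions have to be put plainly. How high is the barrier? Where on the path does the transition state lie? How does the energy of the right-hand side compare with that of the left? Do the bonds change together, or one after the other?

Before any answer can be trusted, its terms must be clear. The level is B3LYP-D3(BJ)/def2-SVP in the gas phase and the energies are given in electronic energy, unless something else is named; a barrier is counted from the minimum at the reactant end of the path. Charges are IAO charges and bond orders are Wiberg bond orders in the IAO basis.

The place to look is C7: its distance to C3, its distance to C1, and beside them the length of C5-C1. 26% into the stretch of the path in which the bonds change, the electronic energy at B3LYP-D3(BJ)/def2-SVP in the gas phase stands at 69.7 kcal/mol above the minimum at the reactant end of the path; C7-C1 is 2.32 Å long (bond order 0.14), C3-C7 is 2.29 Å long (0.57), C5-C1 is 1.50 Å long (0.96).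

Next the sceptic needs the top of the climb, because one point on the slope gives neither its position nor its height. The transition state lies at 44% of the stretch of the path in which the bonds change. The height of that saddle point is a barrier of 83.8 kcal/mol in electronic energy above the minimum at the reactant end of the path at B3LYP-D3(BJ)/def2-SVP in the gas phase. A second method gives a barrier of 88.5 kcal/mol in electronic energy above the minimum at the reactant end of the path at ωB97M-V/def2-TZVP//B3LYP-D3(BJ)/def2-SVP in the gas phase.

A position counted along the path is one measure; what do the bonds themselves say? Judged by how far the bond changes have come, the transition state is central. And of the two bonds at C1, which has come further by that point? C7-C1 is further along than C5-C1 at the transition state.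

Then comes the question of C5-C1, the bond that must break to free C5 from the ester carbon: how long is it on the descent, and what has become of the other two bonds there? 76% into the stretch of the path in which the bonds change, the electronic energy at B3LYP-D3(BJ)/def2-SVP in the gas phase stands at 54.3 kcal/mol above the minimum at the reactant end of the path; C7-C1 is 1.54 Å long (bond order 0.94), C3-C7 is 2.76 Å long (0.02), C5-C1 is 1.82 Å long (0.53). At 76% of that stretch the path is not yet at its end: the energy there lies 41.2 kcal/mol above the minimum at the product end of the path. The calculation gives a 13.1 kcal/mol reaction energy in electronic energy between the minima at the two ends of the path at B3LYP-D3(BJ)/def2-SVP in the gas phase.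

And do the bonds change together, or one after the other? Along the path C7-C1 changes before C5-C1, and along the path C5-C1 lags behind C3-C7.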